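`CC[C@]1(C(=O)OC)C[C@@H:3]2[CH:7]=[N:8][C@H:4]1[N:5]=[N:2]2>>CC[C@]1(C(=O)OC)C[CH:3]=[CH:7][N:8]=[CH:4]1.[N:2]#[N:5]`

`COC(=O)[C@]1(SC)C[C@H:3]2[CH:7]=[N:8][C@@H:4]1[N:5]=[N:2]2>>COC(=O)[C@]1(SC)C[CH:3]=[CH:7][N:8]=[CH:4]1.[N:2]#[N:5]`

One class holds both reactions shown: taken from left to right as drawn, either one is a retro-Diels-Alder loss of dinitrogen from the bridged adduct of an azine and an alkene or allene.

The ethyl member carries an ethyl group on one ring carbon and the methylthio member carries a methylthio group on that carbon, and this exchange is the single change between the two structures. The left-hand side of each reaction is one bridged bicyclic molecule, in which the bridgehead atoms C3 and C4 are linked by three bridges of two atoms each: N2 and N5, C7 and N8, and a methylene carbon with the substituted carbon. The right-hand side is two molecules: a six-membered ring that holds N8 as its one nitrogen atom, and dinitrogen, made up of N2 and N5. In both reactions C3-N2 and N5-C4 break. C3-C7 rises to a double bond, C4-N8 rises to a double bond, N2-N5 rises to a triple bond, and N8-C7 drops to a single bond. The changed group stands on no atom whose bonds change. Its ring carbon is bonded directly to C4 on each side of the reaction, and the methylene carbon lies between that ring carbon and C3. The ethyl group is attached there through carbon, the methylthio group through sulfur.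

The four numbers rest on the structures optimised at B3LYP-D3(BJ)/def2-SVP; both reaction energies are defined alike: the difference between the separate, relaxed molecules of the two sides, with the left-hand side subtracted; a difference of 1.0 kcal/mol or less is too close to call; above that, the lower reaction energy is the more negative or less positive one; gas phase and electronic energy are common to the four reaction energies.

Taken at B3LYP-D3(BJ)/def2-SVP, the reaction energy is -29.7 kcal/mol in the ethyl member's case and -32.2 kcal/mol in the methylthio member's, so that the methylthio member lies 2.5 kcal/mol lower.

The ethyl member's reaction energy at ωB97M-V/def2-TZVP amounts to -33.1 kcal/mol, the methylthio member's to -34.8 kcal/mol; the methylthio member's reaction energy is the lower of the two, by 1.7 kcal/mol.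

The difference, the methylthio member's reaction energy less the ethyl member's, is itself a reaction energy: that of a formal exchange, the methylthio member's reaction run forwards and the ethyl member's run backwards.

Putting ωB97M-V/def2-TZVP in place of B3LYP-D3(BJ)/def2-SVP shifts the ethyl member's reaction energy by -3.4 kcal/mol and the methylthio member's by -2.6 kcal/mol; the difference between the two changes by 0.8 kcal/mol, from -2.5 kcal/mol to -1.7 kcal/mol.

For this class the count runs over 416 pairs, which draw on 385 reactions: the median shift of a reaction energy is 3.1 kcal/mol in size, the median change of a difference 0.2 kcal/mol; eight in ten differences change by 0.5 kcal/mol or less; a lower member is named at B3LYP-D3(BJ)/def2-SVP in 191 pairs; at ωB97M-V/def2-TZVP that member stays lower in 168, gives way in none, and the call is too close in 23; this pair is one of the pairs counted for the class.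

On a further pair from this class, take the difference at ωB97M-V/def2-TZVP to be its value at B3LYP-D3(BJ)/def2-SVP: within 0.5 kcal/mol of that value eight times out of ten; the ranking is kept in 168 of 191 ranked pairs; a difference changes by 0.2 kcal/mol in the median, a reaction energy on its own shifts by 3.1 kcal/mol: at least twice as much; the counts compare one setting with the other and give no verdict on either level.

The rule, applied to this pair, misses by 0.8 kcal/mol, outside the 0.5 kcal/mol allowed; at B3LYP-D3(BJ)/def2-SVP as at ωB97M-V/def2-TZVP, the lower reaction energy belongs to the methylthio member.

How often such an estimate holds was counted on some computed cases of the class; for further cases it may hold less often.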